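`Clc1cccc(C(c2cccc(Cl)c2)[S@H+:3][SiH2-:6])c1>>Clc1cccc(C(c2cccc(Cl)c2)[S:3][SiH3:6])c1`

`CCCC(CCC)[S@@H+:3][SiH2-:6]>>CCCC(CCC)[S:3][SiH3:6]`

The two reactions shown share their class: either one, taken from left to right as drawn, is a shift of a hydrogen from sulfur to silicon in the Lewis adduct of a silylene with a single thiol molecule, the second half of the insertion into the S-H bond, computed in the gas phase.

The 3-chlorophenyl member and the propyl member share their three reacting atoms, S3, Si6 and H3, and the same change among them. On the left-hand side of each stands one molecule with two opposite formal charges: S3 is positive and carries H3, Si6 and a carbon substituent, while Si6 is negative and carries two hydrogens besides. On the right-hand side of each stands one neutral molecule, with no formal charge on S3 or Si6. S3 there has two neighbours, Si6 and the carbon, and Si6 has three hydrogens, the former H3 among them. The right-hand side has the Si6-H3 bond, which the left-hand side lacks; the S3-H3 bond is gone. One group differs between the members. The carbon bonded to S3 bears one hydrogen and two identical groups: two 3-chlorophenyl rings in the 3-chlorophenyl member, two propyl chains in the propyl member. These groups stand on no atom whose bonds change. They are attached to the carbon next to S3, on the left-hand and the right-hand side alike, two bonds from S3 and three from Si6. In the 3-chlorophenyl member each chlorine stands on its ring at the meta position.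

Either member's reaction energy is a difference between the reactant and the product, each at its lowest located minimum: right-hand side less left-hand side; what is compared throughout is the electronic reaction energy in the gas phase; a difference of 1.0 kcal/mol or less is too close to call; above that, the lower reaction energy is the more negative or less positive one; at neither level is a structure relaxed again: reactants and products stand as optimised at B3LYP-D3(BJ)/def2-SVP. The 3-chlorophenyl member has a reaction energy of -46.5 kcal/mol at M06-2X/def2-TZVP, the propyl member one of -45.3 kcal/mol; the difference comes to 1.2 kcal/mol, and the lower value belongs to the 3-chlorophenyl member. Taken at ωB97M-V/def2-TZVP, the reaction energy is -45.9 kcal/mol in the 3-chlorophenyl member's case and -44.5 kcal/mol in the propyl member's; the difference comes to 1.4 kcal/mol, and the lower value belongs to the 3-chlorophenyl member. The difference, the propyl member's reaction energy less the 3-chlorophenyl member's, is what a formal exchange would cost or give: the propyl member's reaction forwards together with the 3-chlorophenyl member's backwards. Putting ωB97M-V/def2-TZVP in place of M06-2X/def2-TZVP shifts the 3-chlorophenyl member's reaction energy by +0.6 kcal/mol and the propyl member's by +0.8 kcal/mol; the difference was +1.2 kcal/mol and becomes +1.4 kcal/mol: a change of 0.2 kcal/mol. In this class, where 123 pairs of 117 reactions are counted, a reaction energy shifts by 0.6 kcal/mol in the median, a difference by 0.1 kcal/mol (sizes only); eight in ten differences change by 0.3 kcal/mol at most; for the 66 pairs that can be ranked at M06-2X/def2-TZVP, the ranking at ωB97M-V/def2-TZVP is the same in 60, reversed in none and too close to call in 6; the pairs counted for the class include this pair. Looking ahead to the next pair of this class, carry the difference at M06-2X/def2-TZVP over unchanged; eight times out of ten the difference at ωB97M-V/def2-TZVP lies within 0.3 kcal/mol of that; the lower member stays the lower in 60 of 66 pairs that can be ranked; one reaction energy alone shifts by 0.6 kcal/mol in the median, at least double the 0.1 kcal/mol of a difference; the accuracy of either level is not what these counts test. In this pair the difference changes by 0.2 kcal/mol, within the rule's 0.3 kcal/mol; the ranking is the same both times: the 3-chlorophenyl member lies lower at M06-2X/def2-TZVP and at ωB97M-V/def2-TZVP.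

How often such an estimate holds was counted on some computed cases of the class; for further cases it may hold less often.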